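`C/[N:1]=[N+:2](\C)[N-:3]c1ccccc1.Br[C:8]#[CH:5]>>C[N:1]1[N:2](C)[N:3](c2ccccc2)[CH:5]=[C:8]1Br`

`C/[N:1]=[N+:2](\C)[N-:3]c1ccccc1Cl.Br[C:8]#[CH:5]>>C[N:1]1[N:2](C)[N:3](c2ccccc2Cl)[CH:5]=[C:8]1Br`

The two reactions shown share their class: either one, taken from left to right as drawn, is a 1,3-dipolar cycloaddition of an azimine to an alkyne.

One change separates the two: the group on N3 is phenyl in the phenyl member and 2-chlorophenyl in the 2-chlorophenyl member. Left-hand side, both members: an open-chain azimine and an alkyne. In the azimine, N1 carries a methyl group and is double-bonded to N2; N2 carries the second methyl group and a formal plus charge; N3 carries a formal minus charge and the aryl ring. The alkyne has bromine on C8, hydrogen on C5, and a triple bond between them. Right-hand side, both members: one uncharged molecule built on a five-membered ring of N1, N2, N3, C5 and C8.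

New on the right: N1-C8 forms and N3-C5 forms. No pair of atoms loses its bond outright. N1-N2, double on the left, drops to a single bond; C8-C5, triple on the left, is double on the right. The formal charges on N2 and N3 are gone.

Where the changed group sits, on each side: the aryl ring is bonded through one ring carbon directly to N3, an atom that takes on a new bond. In the 2-chlorophenyl member the chlorine stands on the ring carbon next to that one, three bonds from N3, outside the five-membered ring on the right. The phenyl member has hydrogen at that position.

Only the level changes; the reaction energies stay electronic and in the gas phase; for both members the reaction energy is taken between the separate, relaxed molecules of the two sides, right-hand side less left-hand side; lower means more negative or less positive, and a lower member is named only where the two differ by more than 1.0 kcal/mol; at neither level is a structure relaxed again: reactants and products stand as optimised at B3LYP-D3(BJ)/def2-SVP.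

The phenyl member's reaction energy at B3LYP-D3(BJ)/def2-SVP amounts to -71.4 kcal/mol, the 2-chlorophenyl member's to -61.2 kcal/mol: the phenyl member is lower in reaction energy by 10.2 kcal/mol.

The phenyl member has a reaction energy of -71.1 kcal/mol at ωB97M-V/def2-TZVP, the 2-chlorophenyl member one of -62.3 kcal/mol, so that the phenyl member lies 8.8 kcal/mol lower.

The 2-chlorophenyl member's reaction energy less the phenyl member's equals the energy of an exchange on paper, in which the 2-chlorophenyl member's reaction runs forwards and the phenyl member's backwards.

Putting ωB97M-V/def2-TZVP in place of B3LYP-D3(BJ)/def2-SVP shifts the phenyl member's reaction energy by +0.3 kcal/mol and the 2-chlorophenyl member's by -1.1 kcal/mol; the difference between the two changes by 1.4 kcal/mol, from +10.2 kcal/mol to +8.8 kcal/mol.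

The count for this class covers 570 pairs built from 377 reactions: 1.1 kcal/mol is the median size of a difference's change, 1.6 kcal/mol that of a reaction energy's shift; in eight pairs out of ten the change is 2.0 kcal/mol or less; a lower member can be named at B3LYP-D3(BJ)/def2-SVP in 447 pairs: at ωB97M-V/def2-TZVP the same member is lower in 417, the other in 1, and the call is too close in 29; this pair was itself counted.

If the pair is a new one of this class, no correction is applied: the difference at B3LYP-D3(BJ)/def2-SVP is taken over at ωB97M-V/def2-TZVP, and eight times out of ten that misses by 2.0 kcal/mol or less; the lower member stays the lower in 417 of 447 pairs that can be ranked; one reaction energy alone shifts by 1.6 kcal/mol in the median, more than the 1.1 kcal/mol of a difference but short of double; the counts compare one setting with the other and give no verdict on either level.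

Held against that rule, this pair's difference changes by 1.4 kcal/mol, within the rule's 2.0 kcal/mol; the phenyl member stays the lower member, at B3LYP-D3(BJ)/def2-SVP and at ωB97M-V/def2-TZVP.

How often such an estimate holds was counted on some computed cases of the class; for further cases it may hold less often.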